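Both paths begin from the same two molecules, and we put them on the board side by side: the azide `CC[N:8]=[N+:3]=[N-:6]` and the alkyne `C[C:1]#[C:7]c1cccnc1`. Reading along the azide chain, we have the ethyl group on N8, then N3 in the middle, then N6 at the open end. The alkyne has its triple bond between C1 and C7, with a methyl group on C1 and a pyridine ring on C7. Whichever way the molecules meet, the two ends of the azide chain, N8 and N6, each have to find one alkyne carbon. Two bonds form, and the product has a ring of five atoms: N8, N3, N6, C1 and C7.

The fork is a matter of pairing. Path 1 joins N8 to C1 and N6 to C7: `CC[N:8]=[N+:3]=[N-:6].C[C:1]#[C:7]c1cccnc1>>CC[n:8]1[n:3][n:6][c:7](-c2cccnc2)[c:1]1C`. Here N8-C1 forms and N6-C7 forms, and the product `CCn1nnc(-c2cccnc2)c1C` has the methyl-bearing carbon bonded to the ethyl-bearing nitrogen. Path 2 swaps the partners: `CC[N:8]=[N+:3]=[N-:6].C[C:1]#[C:7]c1cccnc1>>CC[n:8]1[n:3][n:6][c:1](C)[c:7]1-c1cccnc1`. Now N8-C7 forms and N6-C1 forms, and in `CC[n:8]1[n:3][n:6][c:1](C)[c:7]1-c1cccnc1` the pyridine ring stands on the carbon bonded to N8. We have the same atoms in the ring, the same count of new bonds, and two different molecules at the end.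

Three questions hang on that swap. How far have the new bonds come at each transition state? How high is each barrier? And what differs between the two pairings at their saddle points? We fix our terms here: bond orders are Wiberg bond orders in the IAO basis and charges are IAO charges, at B3LYP-D3(BJ)/def2-SVP.

We take path 1 and look at its two new bonds. N8-C1 at the transition state of path 1, 2.20 Å, and N6-C7, 2.22 Å, are about the same. Has either of them come further? At the transition state of path 1, N8-C1 and N6-C7 are about equally far along. Path 2 comes next, with the same two questions. N6-C1 at the transition state of path 2, 2.15 Å, is shorter than N8-C7, 2.22 Å. And how far has each of these come? At the transition state of path 2, N6-C1 and N8-C7 are about equally far along.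

Now we turn to the heights of the two saddle points. What follows is electronic energy at ωB97M-V/def2-TZVP on geometries from B3LYP-D3(BJ)/def2-SVP in the gas phase wherever nothing else is named, with each barrier counted from the separated molecules. Setting the two side by side, from path 2 to path 1 the barrier in electronic energy above the separated molecules at ωB97M-V/def2-TZVP//B3LYP-D3(BJ)/def2-SVP in the gas phase goes up by 1.2 kcal/mol, from 19.7 kcal/mol to 20.9 kcal/mol. Path 2 is favoured over path 1, of the paths computed.

What sets the two transition states apart? We go one question at a time. Where along its path does each one stand? The transition state is early in both paths. What about the two nitrogens at the ends of the azide chain? The two paths are about the same in the charge on N8 and the charge on N6, all at the transition state. The alkyne carbons are the place to look now, given that each pairing brings a different nitrogen to each of them. The optimised structure of path 1 carries a charge of 0.00 e on C1 at the transition state of path 1 and a charge of -0.09 e on C7. For path 2 we read a charge of -0.03 e on C1 at the transition state of path 2 and a charge of -0.06 e on C7.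

The two products are different molecules as well, and we ask how the far ends of the paths compare. The reaction energy in electronic energy between the separate, relaxed molecules of the two sides at ωB97M-V/def2-TZVP//B3LYP-D3(BJ)/def2-SVP in the gas phase on path 1, -74.6 kcal/mol, is lower than that on path 2, -72.9 kcal/mol. One more look at the barriers remains. What does the method behind the geometries give for the same pair of saddle points? The barrier in electronic energy above the separated molecules at B3LYP-D3(BJ)/def2-SVP in the gas phase on path 2, 14.3 kcal/mol, is lower than that on path 1, 15.4 kcal/mol.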